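The forecaster thought first of the gap in `CC(C)/[N:9]=[C:4](\C)[CH:7]=[C:3](C)[CH3:1]>>CC(C)[NH:9]/[C:4](C)=[CH:7]\[C:3](C)=[CH2:1]`: H1 would have to bridge two atoms that lie far apart in the reactant.

As drawn, from left to right, this step is a [1,5] sigmatropic shift of hydrogen from a methyl group, cis to the imine carbon and facing the lone pair of nitrogen, to the nitrogen of a 1-azadiene, giving a dienamine.

What do the drawn structures say must change? On the left, C1 is a methyl carbon on C3. C3 carries a second methyl group and is double-bonded to C7. C7 is joined to C4, C4 carries a methyl group and is double-bonded to N9, and N9 bears an isopropyl group. On the right, the former H1 is bonded to N9 and C1 has become a methylene end. H1-N9 forms and H1-C1 breaks. C1-C3 rises to a double bond and C7-C4 rises to a double bond. C3-C7 drops to a single bond and C4-N9 drops to a single bond. Every carbon and nitrogen atom keeps the same neighbours on both sides, and only the hydrogen changes its partner.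

How hard should the step be? The forecaster pictured H1 carried across as the double bonds would shift in concert. It reasoned that bridging the gap would cost energy. It thought that the chain would have to fold into a roughly planar ring for H1 to reach N9. It also expected the strong methyl carbon-hydrogen bond at C1 to add to the barrier. Landing on nitrogen rather than carbon should help a little, since nitrogen would be the more electronegative partner. The forecaster inferred one figure for the barrier from these costs.

Where along the path should the transition state lie? The forecaster judged the dienamine to be less stable than the conjugated imine. It reasoned that the carbon-nitrogen double bond would be worth more than the additional carbon-carbon double bond. The step should therefore be uphill, and the transition state should be late. The forecaster expected the breaking bond to C1 to be stretched more than the forming bond to N9 would be compressed, and it guessed a length for each.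

How high does the calculation put the step? The setting, unless another is named: electronic energy, ωB97M-V/def2-TZVP//B3LYP-D3(BJ)/def2-SVP, the gas phase, with a barrier measured from the reactant at its lowest located minimum. The two ends of the step stand apart by a 1.7 kcal/mol reaction energy between the reactant and the product, each at its lowest located minimum, in electronic energy at ωB97M-V/def2-TZVP//B3LYP-D3(BJ)/def2-SVP in the gas phase. The climb comes out as a 27.6 kcal/mol barrier above the reactant at its lowest located minimum, in electronic energy at ωB97M-V/def2-TZVP//B3LYP-D3(BJ)/def2-SVP in the gas phase. The blind forecast of 33.0 kcal/mol for the barrier in electronic energy above the reactant at its lowest located minimum at ωB97M-V/def2-TZVP//B3LYP-D3(BJ)/def2-SVP in the gas phase proved 5.4 kcal/mol too high.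

What sort of point stands at the top of that climb? The optimised structure has a single imaginary frequency of 1771i cm-1. H1-N9 makes up 53% of the stretching of the two forming and breaking bonds in the imaginary mode, and H1-C1 makes up 47% of the stretching of the two forming and breaking bonds in the imaginary mode.

How long is the bond from H1 to C1? The calculation has an H1-C1 distance of 1.10 Å at the reactant end of the path and an H1-C1 distance of 1.39 Å at the transition state. The forecast of 1.42 Å for H1-C1 proved 0.03 Å too long, which counts as a hit.

And the bond from H1 to N9? The computed path ends with an H1-N9 distance of 1.02 Å at the product end of the path and passes through an H1-N9 distance of 1.32 Å at the transition state. The forecast of 1.28 Å for H1-N9 proved 0.04 Å too short, which counts as a hit.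

What do the three atoms around the moving hydrogen carry? The charges are IAO charges and the bond orders are of Wiberg's kind, in the IAO basis, at B3LYP-D3(BJ)/def2-SVP. The hydrogen itself has a charge of 0.16 e on H1 at the reactant end of the path and a charge of 0.21 e on H1 at the transition state. The carbon it leaves has a charge of -0.39 e on C1 at the reactant end of the path and a charge of -0.48 e on C1 at the transition state. The nitrogen it reaches has a charge of -0.32 e on N9 at the reactant end of the path and a charge of -0.29 e on N9 at the transition state.

How far have the bonds come at the top of the climb? The two bonds to the hydrogen show an H1-N9 bond order of 0.44 and an H1-C1 bond order of 0.45. The chain from C1 to N9 has a C1-C3 bond order of 1.31 and a C7-C4 bond order of 1.30. Its other two bonds have a C3-C7 bond order of 1.47 and a C4-N9 bond order of 1.52. H1-N9 has made 50% of its change in bond order, and H1-C1 has made 53% of its change in bond order. The two forming and breaking bonds have made 52% of their change in bond order on average, with a synchronicity of 0.97 at the transition state. H1-C1 and H1-N9 are about equally far along at the transition state. Along the path the bonds change in one stage.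

Now the position of the saddle point on the path. The blind forecast that the transition state would be late does not hold: the transition state is central.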